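`[H]/N=[C:4](C)/[N:2]=[N:1]\[H].NC[C:9]#[CH:6]`

Two bonds have to be made, C6-H1 and C9-C4, and two have to be broken, N1-H1 and C4-N2. The reaction is `[H]/N=[C:4](C)/[N:2]=[N:1]\[H].NC[C:9]#[CH:6]>>[H]/N=[C:4](\C)[C:9](CN)=[CH2:6].[N:1]#[N:2]`. In `[H]/N=[C:4](C)/[N:2]=[N:1]\[H]` the atom H1 sits on N1, N1 is doubly bonded to N2, and N2 is attached to C4, the carbon that also carries a methyl group and the imine nitrogen. In `NC[C:9]#[CH:6]` the terminal alkyne carbon is C6 and the inner one is C9, which bears the aminomethyl group. The products are `[H]/N=[C:4](\C)[C:9](CN)=[CH2:6]` and `[N:1]#[N:2]`. In the drawn structures N2-N1 rises to a triple bond and C9-C6 drops to a double bond. The atoms H1, N1, N2, C4, C9 and C6 make up the ring of six reacting atoms at the transition state, so hydrogen and carbon are both handed from the diazene unit to the alkyne around one cycle.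

Three things are open. Where on the path does the transition state lie? How far have the four bonds come there, and does the path show one stage or several? How high is the barrier?

Two conventions are needed for the walk along the path. For the bonds, the charges are IAO charges and the bond orders are of Wiberg's kind, in the IAO basis. For the energies, unless something else is named, an energy here is an electronic energy at B3LYP-D3(BJ)/def2-SVP in the gas phase, and a barrier is counted from the complex of the two partners.

The place to look at near the top of the climb is H1, held between N1 and C6, and beside it the gap between C9 and C4. There the computed path shows this: 25% into the stretch of the path in which the bonds change, the electronic energy at B3LYP-D3(BJ)/def2-SVP in the gas phase stands at 32.1 kcal/mol above the complex of the two partners; C6-H1 is 1.36 Å long (bond order 0.39), C9-C4 is 2.33 Å long (0.23), N1-H1 is 1.24 Å long (0.51), C4-N2 is 1.51 Å long (0.91). As for the saddle point itself, the transition state lies at 26% of the stretch of the path in which the bonds change. On the matter of its character, judged by how far the bond changes have come, the transition state is early.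

The four bonds can now be set against each other at that saddle point. On the side of the alkyne, at the transition state, C6-H1 is further along than C9-C4. Across the ring, at the transition state, C6-H1 is further along than C4-N2. Within the diazene unit, N1-H1 is further along than C4-N2 at the transition state. The midpoints of the individual changes locate each bond on the path. For the hydrogen, C6-H1 reaches half of its change at 27% of the stretch of the path in which the bonds change, and N1-H1 reaches half of its change at 27% of that stretch. For the carbon framework, C9-C4 reaches half of its change at 44% of that stretch, and C4-N2 reaches half of its change at 49% of that stretch. Regarding the overall course, the path runs in one stage.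

The height of the climb is the next question. The calculation gives a barrier in electronic energy above the complex of the two partners at B3LYP-D3(BJ)/def2-SVP in the gas phase that comes to 32.2 kcal/mol. A single-point energy on the same geometries yields a barrier in electronic energy above the complex of the two partners at ωB97M-V/def2-TZVP//B3LYP-D3(BJ)/def2-SVP in the gas phase that comes to 42.2 kcal/mol.

Beyond the saddle point the thing to watch is the departure of the two nitrogen atoms from C4 and the closing of the gap between C9 and C4, with H1 now to be sought at C6. On the product side of the path, 76% into the stretch of the path in which the bonds change, the electronic energy at B3LYP-D3(BJ)/def2-SVP in the gas phase stands at 27.6 kcal/mol below the complex of the two partners; C6-H1 is 1.08 Å long (bond order 0.90), C9-C4 is 1.79 Å long (0.86), N1-H1 is 1.87 Å long (0.04), C4-N2 is 1.97 Å long (0.17).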